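A: The forecaster reasoned that the substituents on this four-membered ring would decide how the two breaking bonds part.

B: What do the structures offer? Start with the reactant, `C[C@:8]1(c2ccc([N+](=O)[O-])cc2)[CH2:9][C:2](=O)[O:1]1`.

A: C8 carries a methyl group, a para-nitrophenyl group and the ring oxygen O1. C9 is a methylene, joined to C8 and to the carbonyl carbon C2, and C2 closes the ring through O1. C9-C2 and C8-O1 break, which leaves C9-C8 as the double bond of the alkene `C=C(C)c1ccc([N+](=O)[O-])cc1` and O1-C2 inside carbon dioxide, `O=C=O`.

B: Which bond was supposed to give way more readily?

A: The forecaster judged C8-O1 to be the weaker of the two. It reasoned that positive charge developing at C8 would spread into the aryl ring and onto the methyl group.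

B: Would the nitro group spoil that?

A: The forecaster argued that the nitro group would disfavour a full cation at C8, but that C8-O1 would still lead. It reasoned that C9-C2 would get no such help and would lag.

B: What did that mean for the two lengths?

A: The forecaster expected both bonds to be stretched at the transition state, with C8-O1 the longer of the two.

B: And the position of that transition state along the path?

A: The forecaster reasoned that neither bond would be near the end of its cleavage and that the products would still be unformed. It concluded that the transition state would be central.

B: And the height of the barrier?

A: The forecaster inferred a value from the help the aryl group should give at the leading carbon and from the pull of departing carbon dioxide.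

B: Then to the calculation, beginning at the reactant.

A: The optimised reactant has C9-C2 at 1.52 Å at the reactant end of the path and C8-O1 at 1.47 Å.

B: And the saddle point between the two ends?

A: It comes with a single imaginary frequency of 736i cm-1. Of the stretching of the two breaking bonds in the imaginary mode, C9-C2 makes up 68%.

B: Take C9-C2 at that point.

A: The calculation places C9-C2 at 1.74 Å at the transition state. The forecast of 1.90 Å for C9-C2 was 0.16 Å too long.

B: Now the carbon-oxygen bond.

A: The optimised structure has C8-O1 at 2.21 Å. The forecast of 2.10 Å for C8-O1 was 0.11 Å too short, which counts as a hit. For what comes next, charges are IAO charges and bond orders are Wiberg bond orders in the IAO basis, at B3LYP-D3(BJ)/def2-SVP.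

B: Then how far has each bond come?

A: The saddle point carries a C9-C2 bond order of 0.61 at the transition state and a C8-O1 bond order of 0.16. Beside them stand a C9-C8 bond order of 1.21 and an O1-C2 bond order of 1.47. C9-C2 has made 35% of its change in bond order, and C8-O1 has made 82% of its change in bond order. On average the two breaking bonds stand at 58% of their change in bond order. The blind forecast that the transition state would be central holds: this is a central transition state.

B: Is there an intermediate on the way, and what is the sequence?

A: Along the path the bonds change in one stage. As for the sequence, along the path C8-O1 changes before C9-C2.

B: Now the two ends of the path in energy.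

A: The level is ωB97M-V/def2-TZVP//B3LYP-D3(BJ)/def2-SVP in the gas phase and the energies are given in electronic energy, unless something else is named; a barrier is counted from the minimum at the reactant end of the path. The step comes out with a reaction energy of -11.4 kcal/mol in electronic energy between the minima at the two ends of the path at ωB97M-V/def2-TZVP//B3LYP-D3(BJ)/def2-SVP in the gas phase.

B: What does a continuum do to the climb?

A: For the polar case, going from the gas phase to the SMD (solvation model based on density) continuum model of acetonitrile at B3LYP-D3(BJ)/def2-SVP, in electronic energy, lowers the barrier, counted from the reactant at its lowest located minimum, by 3.9 kcal/mol. For the other medium, going from the gas phase to the SMD (solvation model based on density) continuum model of toluene at B3LYP-D3(BJ)/def2-SVP, in electronic energy, lowers the barrier, counted from the reactant at its lowest located minimum, by 1.8 kcal/mol.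

B: And the height itself?

A: Across the methods, the barrier in electronic energy above the minimum at the reactant end of the path in the gas phase, always with the saddle point and the minima on both sides as optimised at B3LYP-D3(BJ)/def2-SVP, comes to 33.7 kcal/mol at B3LYP-D3(BJ)/def2-SVP, 39.9 kcal/mol at M06-2X/6-311+G(d,p), 43.1 kcal/mol at M06-2X/6-31G(d), 36.0 kcal/mol at PBE0-D3(BJ)/def2-TZVP and 39.4 kcal/mol at ωB97M-V/def2-TZVP. The blind forecast of 40.0 kcal/mol for the barrier in electronic energy above the minimum at the reactant end of the path at ωB97M-V/def2-TZVP//B3LYP-D3(BJ)/def2-SVP in the gas phase was 0.6 kcal/mol too high, which counts as a hit.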